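`[cH:6]1[cH:4][n:5][n:7][cH:10][n:1]1.[CH2:11]=[CH2:3]>>[CH:6]1=[N:1][C@@H:10]2[N:7]=[N:5][C@H:4]1[CH2:11][CH2:3]2`

`[cH:6]1[cH:4][n:5][n:7][cH:10][n:1]1.CN(C)C(=O)[CH:3]=[CH2:11]>>CN(C)C(=O)[C@H:3]1[C@@H:10]2[N:7]=[N:5][C@@H:4]([CH:6]=[N:1]2)[CH2:11]1`

The pair shown is made of two reactions of a single class: each time, from left to right as drawn, a Diels-Alder reaction of an azine with an alkene or allene.

The one change between the two reactions stands on C3: the hydrogen member has a hydrogen atom there, the dimethylcarbamoyl member a dimethylcarbamoyl group. On the left-hand side of each reaction stand two molecules: the same six-membered azine with three ring nitrogen atoms, and an alkene, which is ethene in the hydrogen member and in the dimethylcarbamoyl member an alkene bearing that group. On the right-hand side of each stands one bicyclic molecule. In both reactions the right-hand side has two bonds that the left-hand side lacks: C4-C11 and C10-C3 form, so that C11 and C3 link the ring carbons C4 and C10. C11-C3 drops to a single bond. In the former azine ring, N5-N7 and C6-N1 each rises to a double bond, while C4-N5, N7-C10, C6-C4 and C10-N1 each drops to a single bond. In the dimethylcarbamoyl member the group thus stands on an atom whose bonds change: on the left-hand side on C3 of the alkene, on the right-hand side on the same C3, which is bonded to C10 and to C11 there.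

Neither the kind of energy nor the medium changes: each number is an electronic reaction energy in the gas phase; the four numbers rest on the structures optimised at B3LYP-D3(BJ)/def2-SVP; which member has the lower, that is the more negative, reaction energy is said only for differences above 1.0 kcal/mol; one definition serves both members: right-hand side less left-hand side, taken between the separate, relaxed molecules of the two sides.

The hydrogen member has a reaction energy of -18.0 kcal/mol at B3LYP-D3(BJ)/def2-SVP, the dimethylcarbamoyl member one of -16.9 kcal/mol: the hydrogen member is lower in reaction energy by 1.1 kcal/mol.

The hydrogen member's reaction energy at B3LYP-D3(BJ)/def2-TZVP amounts to -13.1 kcal/mol, the dimethylcarbamoyl member's to -11.1 kcal/mol: a difference of 2.0 kcal/mol, and the hydrogen member lies lower.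

Subtracting the hydrogen member's reaction energy from the dimethylcarbamoyl member's gives the energy of a formal exchange: the dimethylcarbamoyl member's reaction forwards, the hydrogen member's backwards.

The step from B3LYP-D3(BJ)/def2-SVP to B3LYP-D3(BJ)/def2-TZVP changes the reaction energy of the hydrogen member by +4.9 kcal/mol and that of the dimethylcarbamoyl member by +5.8 kcal/mol: the difference goes from +1.1 kcal/mol to +2.0 kcal/mol, a change of 0.9 kcal/mol.

From 277 reactions of this class 319 pairs were formed and counted: 0.6 kcal/mol is the median size of a difference's change, 5.9 kcal/mol that of a reaction energy's shift; in eight pairs out of ten the change is 1.2 kcal/mol or less; a lower member is named at B3LYP-D3(BJ)/def2-SVP in 233 pairs; at B3LYP-D3(BJ)/def2-TZVP that member stays lower in 206, gives way in none, and the call is too close in 27; this pair was itself counted for the class.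

On a further pair from this class, estimate the difference at B3LYP-D3(BJ)/def2-TZVP by the one at B3LYP-D3(BJ)/def2-SVP; eight times out of ten the two lie within 1.2 kcal/mol; the lower member stays the lower in 206 of 233 pairs that can be ranked; one reaction energy alone shifts by 5.9 kcal/mol in the median, at least double the 0.6 kcal/mol of a difference; whether either level is right in itself, these counts do not say.

This pair's own difference changes by 0.9 kcal/mol between the two settings, within the rule's 1.2 kcal/mol; the ranking is the same both times: the hydrogen member lies lower at B3LYP-D3(BJ)/def2-SVP and at B3LYP-D3(BJ)/def2-TZVP.

How often such an estimate holds was counted on some computed cases of the class; for further cases it may hold less often.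

B3LYP-D3(BJ)/def2-TZVP puts the reaction energies too high: on the same geometries ωB97M-V/def2-TZVP gives -21.1 kcal/mol for the hydrogen member and -20.4 kcal/mol for the dimethylcarbamoyl member. By those values the two reaction energies are too close to rank.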